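The question is how high the barrier lies on each of the four paths by which `CC/[CH:4]=[N+:8](/C)[O-:9]` can add to `N#CC[CH:7]=[CH2:1]`, and what goes with the barrier.

In the first structure C4 carries an ethyl group and a double bond to N8, and N8 carries a methyl group and O9, with the positive formal charge on N8 and the negative one on O9. In the second structure C7 carries a cyanomethyl group and a double bond to C1, and C1 is a methylene end. C7 is therefore the substituted carbon of the double bond. Each product holds a five-membered ring, and the fork lies in which end of the double bond meets which end of the first molecule.

On the paths with the substituted carbon at carbon, C4-C7 forms and O9-C1 forms, as in `CC/[CH:4]=[N+:8](/C)[O-:9].N#CC[CH:7]=[CH2:1]>>CC[C@@H:4]1[N:8](C)[O:9][CH2:1][C@@H:7]1CC#N`. On the paths with the substituted carbon at oxygen, C4-C1 forms and O9-C7 forms, as in `CC/[CH:4]=[N+:8](/C)[O-:9].N#CC[CH:7]=[CH2:1]>>CC[C@@H:4]1[N:8](C)[O:9][C@H:7](CC#N)[CH2:1]1`. On all four paths C4-N8 drops to a single bond and the bond between C7 and C1 drops to a single bond. Each regiochemistry comes with an exo and an endo transition state, and the two products of one regiochemistry differ in the configuration at C7.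

From the structures the forecaster reasoned that the ethyl group on C4 would send C4 toward the unsubstituted C1. It reasoned that O9 would take the substituted carbon more readily. Both paths with the substituted carbon at oxygen should therefore come below both paths with it at carbon. The forecaster mistakenly took the exo approach to keep the cyanomethyl group away from both the methyl group and the ethyl group; with the ethyl group cis to O9, that approach keeps the cyanomethyl group away from the methyl group but puts it on the same side as the ethyl group. The forecaster expected that the exo approach would come below the endo approach in each pair.

The level is ωB97M-V/def2-TZVP//B3LYP-D3(BJ)/def2-SVP in the gas phase and the energies are given in electronic energy, unless something else is named; a barrier is counted from the separated molecules. Concerning the four barriers, the blind forecast that the barriers would rise in the order the exo substituted carbon at oxygen path, the endo substituted carbon at oxygen path, the exo substituted carbon at carbon path and the endo substituted carbon at carbon path does not hold: in rising order of the barrier in electronic energy above the separated molecules at ωB97M-V/def2-TZVP//B3LYP-D3(BJ)/def2-SVP in the gas phase: the exo substituted carbon at oxygen path, 12.2 kcal/mol, and the endo substituted carbon at oxygen path, 12.4 kcal/mol, about the same; the endo substituted carbon at carbon path, 13.7 kcal/mol; the exo substituted carbon at carbon path, 15.1 kcal/mol.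

Within the substituted carbon at oxygen pair, the barrier in electronic energy above the separated molecules at ωB97M-V/def2-TZVP//B3LYP-D3(BJ)/def2-SVP in the gas phase of the exo substituted carbon at oxygen path and that of the endo substituted carbon at oxygen path lie 0.2 kcal/mol apart, which counts as about the same. The exo substituted carbon at oxygen path and the endo substituted carbon at oxygen path lie too close to name a winner. Across the two regiochemistries, the barrier in electronic energy above the separated molecules at ωB97M-V/def2-TZVP//B3LYP-D3(BJ)/def2-SVP in the gas phase of the exo substituted carbon at oxygen path lies 1.5 kcal/mol below that of the endo substituted carbon at carbon path. For the two exo paths, the barrier in electronic energy above the separated molecules at ωB97M-V/def2-TZVP//B3LYP-D3(BJ)/def2-SVP in the gas phase of the exo substituted carbon at carbon path lies 2.9 kcal/mol above that of the exo substituted carbon at oxygen path. The series as a whole shows a range of 2.9 kcal/mol between the lowest and the highest value of the barrier in electronic energy above the separated molecules at ωB97M-V/def2-TZVP//B3LYP-D3(BJ)/def2-SVP in the gas phase in the series.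

What do the transition states look like? By bond order is meant the Wiberg bond order in the IAO basis, by charge the IAO charge, at B3LYP-D3(BJ)/def2-SVP. The new bonds come next, path by path. C4-C7 has made 42% of its change in bond order at the transition state of the exo substituted carbon at carbon path, and O9-C1 has made 40% of its change in bond order. Here at the transition state of the exo substituted carbon at carbon path, C4-C7 and O9-C1 are about equally far along. Turning to the other regiochemistry, C4-C1 has made 40% of its change in bond order at the transition state of the exo substituted carbon at oxygen path, and O9-C7 has made 34% of its change in bond order. In the endo form of that regiochemistry, C4-C1 has made 43% of its change in bond order at the transition state of the endo substituted carbon at oxygen path, and O9-C7 has made 36% of its change in bond order. Back at the first regiochemistry, now in its endo form, C4-C7 has made 43% of its change in bond order at the transition state of the endo substituted carbon at carbon path, and O9-C1 has made 40% of its change in bond order.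

Each transition state also has its position on the path. For the two paths with the substituted carbon at oxygen, the transition state of the exo substituted carbon at oxygen path is early, and the transition state of the endo substituted carbon at oxygen path is early. For the two paths with the substituted carbon at carbon, the transition state of the exo substituted carbon at carbon path is central, and the transition state of the endo substituted carbon at carbon path is central.

Charges come next, beginning with the carbons of the former double bond. The calculation has C1 with a charge of -0.33 e at the transition state of the exo substituted carbon at oxygen path and C7 with a charge of -0.07 e. In the other regiochemistry it has C7 with a charge of -0.18 e at the transition state of the exo substituted carbon at carbon path and C1 with a charge of -0.22 e. The oxygen end remains. In rising order of the charge on O9 at the transition state: the endo substituted carbon at oxygen path, -0.45 e, and the exo substituted carbon at oxygen path, -0.45 e, about the same; the endo substituted carbon at carbon path, -0.42 e, and the exo substituted carbon at carbon path, -0.42 e, about the same.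

Does the charge on O9 at the transition state go along with the barrier here?

Among the four paths, in every pair that differs in both, the lower barrier in electronic energy above the separated molecules at ωB97M-V/def2-TZVP//B3LYP-D3(BJ)/def2-SVP in the gas phase goes with the more negative charge on O9 at the transition state; in one further pair the barrier differs though that charge does not.

Next come the four products. The isomer `CC[C@H]1[C@@H](CC#N)CON1C` comes with a reaction energy of -30.9 kcal/mol in electronic energy between the separate, relaxed molecules of the two sides at ωB97M-V/def2-TZVP//B3LYP-D3(BJ)/def2-SVP in the gas phase on the exo substituted carbon at carbon path. For `CC[C@H]1C[C@@H](CC#N)ON1C` there is a reaction energy of -34.7 kcal/mol in electronic energy between the separate, relaxed molecules of the two sides at ωB97M-V/def2-TZVP//B3LYP-D3(BJ)/def2-SVP in the gas phase on the exo substituted carbon at oxygen path. The isomer `CC[C@H]1C[C@H](CC#N)ON1C` comes with a reaction energy of -35.7 kcal/mol in electronic energy between the separate, relaxed molecules of the two sides at ωB97M-V/def2-TZVP//B3LYP-D3(BJ)/def2-SVP in the gas phase on the endo substituted carbon at oxygen path. For `CC[C@H]1[C@H](CC#N)CON1C` there is a reaction energy of -31.6 kcal/mol in electronic energy between the separate, relaxed molecules of the two sides at ωB97M-V/def2-TZVP//B3LYP-D3(BJ)/def2-SVP in the gas phase on the endo substituted carbon at carbon path.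

Does the reaction energy go along with the barrier as well?

Among the four paths, in every pair that differs in both, the lower barrier in electronic energy above the separated molecules at ωB97M-V/def2-TZVP//B3LYP-D3(BJ)/def2-SVP in the gas phase goes with the lower reaction energy between the separate, relaxed molecules of the two sides; in one further pair the barrier differs though the reaction energy does not.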